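A: Begin with what the forecaster could see. It had the two drawn structures, the list of bonds that change, the method and the medium. It had no energy, no distance and no bond order from the calculation.

B: And the structures themselves?

A: The reactant is `NC(=O)/[C:9](O)=[C:2](/[NH2:3])[CH3:5]`. C9 carries the hydroxyl group and the amide group, and C2 carries the amino nitrogen N3 and the methyl carbon C5. The product is `NC(=O)[C:9](O)([C-:2]=[NH2+:3])[CH3:5]`. The methyl group has moved across. C5-C2 breaks and C5-C9 forms. C9 ends up with four single bonds, C2-N3 becomes a double bond, and C2 is drawn with a negative formal charge next to a positive N3.

B: So C5, C2 and C9 are the reacting atoms, a ring of three at the saddle point. What did the forecaster make of that?

A: The forecaster pictured the methyl group bridging both carbons in a three-center arrangement. It reasoned that no cationic center was there to pull the migrating group. The forecaster argued that the bridging would therefore have to be forced by stretching the bond from the methyl group to its old carbon.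

B: And the charge left on C2?

A: The forecaster thought the amino nitrogen would ease that charge only in part. It also expected a product with separated charges to be costly in a medium without solvent. From all this the forecaster concluded that the barrier should be very high.

B: Where did it put the saddle point along the path?

A: The forecaster reasoned that the transition state should be late and should look like the charge-separated product. It expected the breaking bond to be the longer of the two at that point, and it expected the forming bond to remain beyond a normal single bond.

B: Then geometry next. What are the reference lengths at the two ends?

A: The calculation gives a C5-C2 distance of 1.50 Å at the reactant end of the path. For the new bond it gives a C5-C9 distance of 1.54 Å at the product end of the path.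

B: And at the saddle point?

A: There the calculation finds 2.01 Å for C5-C9 and 1.92 Å for C5-C2 at the transition state. The forecaster's guess that the breaking bond would be the longer of the two does not hold. The saddle point has a single imaginary frequency of 533i cm-1.

B: How do the two bonds share that mode?

A: Of the stretching of the two forming and breaking bonds in the imaginary mode, C5-C2 makes up 60%.

B: Distances are one yardstick. What about bond orders and charges? State the convention.

A: For everything of that kind, charges are IAO charges and bond orders are Wiberg bond orders in the IAO basis, at B3LYP-D3(BJ)/def2-SVP. The calculation gives a bond order of 0.49 for C5-C2 at the transition state and a bond order of 0.41 for C5-C9. In terms of progress, on average the two forming and breaking bonds stand at 48% of their change in bond order.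

B: Does the path have any pause in it?

A: In the calculation, along the path the bonds change in one stage. It also yields a synchronicity of 0.88 at the transition state.

B: The forecaster worried about the charge at C2. Where does it stand?

A: The calculation puts a charge of 0.10 e on C2 at the reactant end of the path. At the saddle point it puts a charge of -0.21 e on C2 at the transition state and a charge of 0.21 e on C9.

B: Now the energies. Convention again, please.

A: For these, unless something else is named, an energy here is an electronic energy at M06-2X/def2-TZVP on geometries from B3LYP-D3(BJ)/def2-SVP in the gas phase, and a barrier is counted from the minimum at the reactant end of the path. The calculation gives a 66.1 kcal/mol barrier in electronic energy above the minimum at the reactant end of the path at M06-2X/def2-TZVP//B3LYP-D3(BJ)/def2-SVP in the gas phase.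

B: And the product end?

A: The calculation gives a reaction energy of 29.9 kcal/mol in electronic energy between the minima at the two ends of the path at M06-2X/def2-TZVP//B3LYP-D3(BJ)/def2-SVP in the gas phase.

B: Then go through the guesses one at a time. The barrier.

A: On the height, the blind forecast of 70.0 kcal/mol for the barrier in electronic energy above the minimum at the reactant end of the path at M06-2X/def2-TZVP//B3LYP-D3(BJ)/def2-SVP in the gas phase came out 3.9 kcal/mol too high.

B: The place of the saddle point on the path.

A: On that point, the blind forecast that the transition state would be late does not hold: this is a central transition state.

B: The forming bond.

A: For the new bond, the blind forecast of 1.95 Å for C5-C9 at the transition state came out 0.06 Å too short, which counts as a hit.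

B: And the breaking one.

A: For the old bond, the forecast of 2.05 Å for C5-C2 came out 0.13 Å too long, which counts as a hit.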